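As drawn, both members share one skeleton: `C=[C:9]=[CH:2][CH:3]=[O:4]` and `C=[C:9]=[CH:2][C:3](O)=[O:4]` are allenes whose carbon C2 carries a carbonyl group, C3 and O4. In each, C9-O4 forms and a ring of four atoms closes, giving `C=[C:9]1[CH:2]=[CH:3][O:4]1` and `C=[C:9]1[CH:2]=[C:3](O)[O:4]1`. Along the way C2-C9 drops to a single bond, C3-C2 rises to a double bond, and C3-O4 drops to a single bond. The one position that varies is the group on C3, hydrogen or hydroxy. C3 itself takes no part in the new bond, but it is joined directly to O4, and both of its skeletal bonds change their order.

The forecaster reasoned that two influences of the hydroxy group would oppose each other. It thought that the delocalisation of the hydroxy lone pair into the carbonyl group would be given up on closure, which should work against the hydroxy member. The forecaster argued that C3 would pass through a state with partial positive charge that a hydroxy group should support, and that O4 should become a stronger nucleophile toward C9. The forecaster judged the second influence to outweigh the other, and it expected the hydroxy member to have the lower barrier by a small margin.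

On conventions, what follows is electronic energy at ωB97M-V/def2-TZVP on geometries from B3LYP-D3(BJ)/def2-SVP in the gas phase wherever nothing else is named, with each barrier counted from the minimum at the reactant end of the path. As to which member, the blind forecast that the hydroxy member would have the lower barrier does not hold: the barrier in electronic energy above the minimum at the reactant end of the path at ωB97M-V/def2-TZVP//B3LYP-D3(BJ)/def2-SVP in the gas phase for the hydrogen member, 39.8 kcal/mol, is lower than that for the hydroxy member, 45.7 kcal/mol. The blind forecast of 2.0 kcal/mol for the gap by which the hydroxy member would lie below the other, both barriers taken in electronic energy above the minimum at the reactant end of the path at ωB97M-V/def2-TZVP//B3LYP-D3(BJ)/def2-SVP in the gas phase, came out 7.9 kcal/mol too large. For the pair as computed, the barrier in electronic energy above the minimum at the reactant end of the path at ωB97M-V/def2-TZVP//B3LYP-D3(BJ)/def2-SVP in the gas phase of the hydroxy member lies 5.9 kcal/mol above that of the hydrogen member.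

The transition states come next, beginning with the bond to O4. Regarding its length, C9-O4 at the transition state of the hydrogen member, 1.95 Å, is longer than that bond at the transition state of the hydroxy member, 1.90 Å. For what follows, bond orders are Wiberg bond orders in the IAO basis, at B3LYP-D3(BJ)/def2-SVP. In terms of progress, the share of its change in bond order that C9-O4 has made at the transition state of the hydrogen member, 47%, and that at the transition state of the hydroxy member, 51%, are about the same. On the position along the path, the transition state is central in both members. Where the step ends is a separate matter: the reaction energy in electronic energy between the minima at the two ends of the path at ωB97M-V/def2-TZVP//B3LYP-D3(BJ)/def2-SVP in the gas phase for the hydrogen member, 13.3 kcal/mol, is lower than that for the hydroxy member, 27.6 kcal/mol.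

A second pair of values closes the discussion of this case. The calculation gives a 40.4 kcal/mol barrier in electronic energy above the minimum at the reactant end of the path at B3LYP-D3(BJ)/def2-SVP in the gas phase for the hydrogen member. Its counterpart has a 46.0 kcal/mol barrier in electronic energy above the minimum at the reactant end of the path at B3LYP-D3(BJ)/def2-SVP in the gas phase for the hydroxy member.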